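The forecaster could see the structures and the bonds that change, and it could see no number from the calculation. It had no energy, no distance and no bond order to lean on. The reaction as drawn is `[CH:4]#[N+:2][NH-:5].C1COC([C:9]#[CH:6])O1>>C1COC([c:9]2[nH:5][n:2][cH:4][cH:6]2)O1`. As drawn, from left to right, this step is a 1,3-dipolar cycloaddition of a nitrile imine to an alkyne. Partner A is `[CH:4]#[N+:2][NH-:5]`, which bears N2, C4 and N5, and partner B is `[CH:6]#[C:9]C1OCCO1`, which bears C6 and C9.

Start with the drawings. In partner A, N2 sits in the middle, with C4 at one end and N5 at the other. In partner B, C6 is the bare end of the triple bond, and C9 carries a five-membered ring with two oxygens in it. Two bonds form, C4-C6 and N5-C9. The new ring in the product has five atoms.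

The forecaster reasoned that nitrile imines were reactive dipoles with small gaps to simple alkynes. It thought the ring on C9 would lower the empty orbital of the alkyne and help the step along. Both points should keep the barrier above the complex down. The forecaster expected a strongly exothermic closure of the new ring. The transition state should then come early, and the forming bonds should still be long at that point. The forecaster judged C4 to be the more nucleophilic end of the dipole and C6 to be the more open alkyne carbon. It expected C4-C6 to be the shorter distance at the transition state and N5-C9 to be the longer one.

Now for the calculation. Here the level is ωB97M-V/def2-TZVP//B3LYP-D3(BJ)/def2-SVP in the gas phase, energies are told in electronic energy and a barrier is measured from the complex of the two partners, save where something else is named. The frontier orbitals come next. The gap from the HOMO of partner A to the LUMO of partner B at B3LYP-D3(BJ)/def2-SVP, 7.1 eV, is larger than the gap from the HOMO of partner B to the LUMO of partner A at B3LYP-D3(BJ)/def2-SVP, 6.6 eV. As for the shape of the reaction, the path has a single stage, and the saddle point has a single imaginary frequency of 397i cm-1.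

Getting over that saddle point costs an 11.8 kcal/mol barrier at ωB97M-V/def2-TZVP//B3LYP-D3(BJ)/def2-SVP in the gas phase, in electronic energy, above the complex of the two partners. The blind forecast of 11.0 kcal/mol for the barrier in electronic energy above the complex of the two partners at ωB97M-V/def2-TZVP//B3LYP-D3(BJ)/def2-SVP in the gas phase lies 0.8 kcal/mol under the calculated value and counts as a hit. For the step as a whole, the calculation has a -109.8 kcal/mol reaction energy at ωB97M-V/def2-TZVP//B3LYP-D3(BJ)/def2-SVP in the gas phase, in electronic energy, between the minima at the two ends of the path.

Back to the geometry of the saddle point, one new bond at a time. The optimised structure has C4-C6 at 2.37 Å at the transition state. The forecast of 2.20 Å for C4-C6 is 0.17 Å shorter than the calculated value. The second new bond stands with N5-C9 at 2.35 Å. The forecast of 2.55 Å for N5-C9 is 0.20 Å longer than the calculated value. The path ends with C4-C6 at 1.42 Å at the product end of the path and N5-C9 at 1.36 Å.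

Distances are one measure, and bond orders are another. The charges are IAO charges and the bond orders are of Wiberg's kind, in the IAO basis, at B3LYP-D3(BJ)/def2-SVP. The saddle point carries a C4-C6 bond order of 0.24 at the transition state and an N5-C9 bond order of 0.20. Inside the partners, the same structure has an N2-N5 bond order of 1.50, a C4-N2 bond order of 2.15 and a C6-C9 bond order of 2.63.

How far has the ring closure come at this point? C4-C6 has made 17% of its change in bond order, and N5-C9 has made 16% of its change in bond order. On average the two forming bonds stand at 17% of their change in bond order. The blind forecast that the transition state would be early holds: this is an early transition state.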